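`COC(=O)[N:7]=[N+:1]=[N-:8].FC(F)(F)C[C:6]#[CH:2]>>COC(=O)[n:7]1[n:1][n:8][cH:2][c:6]1CC(F)(F)F`

`COC(=O)[N:7]=[N+:1]=[N-:8].COC(=O)OC[C:6]#[CH:2]>>COC(=O)OC[c:6]1[n:7](C(=O)OC)[n:1][n:8][cH:2]1`

One class holds both reactions shown: taken from left to right as drawn, either one is a 1,3-dipolar cycloaddition of an azide to an alkyne.

The trifluoromethyl member and the methoxycarbonyloxy member start from one and the same azide, `COC(=O)[N:7]=[N+:1]=[N-:8]`, with its methoxycarbonyl group on N7. Each also has a terminal alkyne on the left-hand side: C2 carries the hydrogen, and C6 carries a methylene. The trifluoromethyl member uses `C#CCC(F)(F)F` and gives `COC(=O)n1nncc1CC(F)(F)F`; the methoxycarbonyloxy member uses `C#CCOC(=O)OC` and gives `COC(=O)OCc1cnnn1C(=O)OC`. The right-hand side of each reaction is one molecule, built around a five-membered ring of three nitrogens and two carbons.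

Two bonds are new on the right-hand side: N7-C6 and N8-C2. No atom parts from its neighbour. C6-C2 is a triple bond on the left-hand side and a ring bond on the right-hand side. N1-N7 and N1-N8 are drawn as double bonds in the azide and are ring bonds in the product. The plus charge drawn on N1 and the minus charge drawn on N8 are gone.

The one group that changes hangs on the methylene: a trifluoromethyl group in the trifluoromethyl member, and a methoxycarbonyloxy group, joined through an oxygen, in the methoxycarbonyloxy member. On the left-hand side, the methylene stands between this group and C6. The group therefore sits further off, not on an atom whose bonds change but on a neighbour of one. On the right-hand side it has the same place, with the methylene between it and the ring atom C6.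

Two reaction energies within 1.0 kcal/mol of each other are too close to call; otherwise the more negative one is named as the lower; right-hand side less left-hand side, taken between the separate, relaxed molecules of the two sides: that is either member's reaction energy; what is compared throughout is the reaction energy at B3LYP-D3(BJ)/def2-SVP in the gas phase; structures are not part of the comparison: reactants and products are those of B3LYP-D3(BJ)/def2-SVP, and so are the harmonic frequencies; the conditions behind a free energy are an ideal gas at 1 atm for each molecule, and 298.15 K; both reactions join two molecules into one; the entropy lost with the free motion of two molecules enters only the free energy, with a plus sign.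

For the reaction energy in electronic energy the calculation returns -68.7 kcal/mol for the trifluoromethyl member and -70.1 kcal/mol for the methoxycarbonyloxy member: the methoxycarbonyloxy member is lower in reaction energy by 1.4 kcal/mol.

In free energy the reaction energy of the trifluoromethyl member is -50.5 kcal/mol and that of the methoxycarbonyloxy member -51.0 kcal/mol, 0.5 kcal/mol from each other: no lower member is named.

On paper, the methoxycarbonyloxy member's reaction forwards and the trifluoromethyl member's backwards add up to an exchange, whose energy is the methoxycarbonyloxy member's reaction energy less the trifluoromethyl member's.

From electronic energy to free energy, +18.2 kcal/mol is the shift of the trifluoromethyl member's reaction energy and +19.1 kcal/mol that of the methoxycarbonyloxy member's; the difference reads -1.4 kcal/mol in electronic energy and -0.5 kcal/mol in free energy and so changes by 0.9 kcal/mol.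

From 327 reactions of this class 420 pairs were formed and counted: one reaction energy shifts by 18.2 kcal/mol and a pair's difference by 0.4 kcal/mol (median sizes); in eight pairs out of ten the difference changes by 0.8 kcal/mol at most; a lower member is named in electronic energy in 264 pairs; in free energy that member stays lower in 225, gives way in none, and the call is too close in 39; this pair was itself counted.

On a further pair from this class, estimate the difference in free energy by the one in electronic energy; eight times out of ten the two lie within 0.8 kcal/mol; the ranking is kept in 225 of 264 ranked pairs; the 0.4 kcal/mol of a difference compares with 18.2 kcal/mol for a reaction energy on its own: at least double; what is measured is the change of the kind of energy, not the error of the harmonic treatment.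

This pair: a change of 0.9 kcal/mol in the difference, outside the 0.8 kcal/mol that covers eight pairs in ten; and a ranking is possible in electronic energy (the methoxycarbonyloxy member lower) but not in free energy.

How often such an estimate holds was counted on some computed cases of the class; for further cases it may hold less often.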